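Methyl groups sit on two of the carbons that take part in `C[C:6]1=[CH:5][CH2:9][C@H:2]1C>>C/[C:6]([CH:5]=[CH2:9])=[CH:2]/C`: one on C6, the other on C2. As drawn, from left to right, this step is an electrocyclic ring opening of a cyclobutene. The reactant is a ring of four carbons, linked in the sequence C6, C5, C9, C2, with a double bond between C6 and C5 and a single bond closing the ring from C2 back to C6. C6 is an alkene carbon that bears its methyl group and carries no hydrogen. Its partner in the double bond, C5, bears one hydrogen. C9 is a ring methylene, joined to C5 and to C2. C2 is a saturated ring carbon that bears one hydrogen and the other methyl group; it is the one stereocentre of the reactant, drawn with a defined configuration. The two methyl-bearing carbons are thus directly bonded to each other, and the methylene stands between C5 and C2. The ring opens at the single bond from the methylene to the saturated methyl-bearing carbon: C9-C2 breaks, and it is the one bond that does. C9-C5 rises to a double bond, C6-C2 rises to a double bond, and C5-C6 drops to a single bond. The product is an open-chain diene. New in it are a terminal methylene at C9, double-bonded to C5, and a double bond between C6 and C2; C6 now bears a methyl group and the vinyl unit, and C2 a hydrogen and a methyl group, with the two methyl groups drawn trans across that double bond. Barriers from the reactant at its lowest located minimum, in electronic energy, in the gas phase, on geometries optimised at B3LYP-D3(BJ)/def2-SVP. From B3LYP-D3(BJ)/def2-SVP to ωB97M-V/def2-TZVP this step's barrier goes from 40.7 kcal/mol to 43.4 kcal/mol: by +2.7 kcal/mol. The 208 steps of its class computed alike show +3.4 kcal/mol in the median for that change, eight of ten between +1.7 kcal/mol and +4.7 kcal/mol: this step lies inside that span. Add the class's median to a barrier at B3LYP-D3(BJ)/def2-SVP: in eight of ten or more of these steps the sum lay within 1.7 kcal/mol of the barrier at ωB97M-V/def2-TZVP; on a next step of the class allow for as much. Tried on this step: 44.1 kcal/mol expected, 43.4 kcal/mol found at ωB97M-V/def2-TZVP: off by 0.7 kcal/mol, inside the allowance.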